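Start with what sits at the reacting atoms in `[H]/N=[C:4](/C)[CH2:8]/[N:3]=[CH:9]/O>>[H]/N=[C:4](/C)[N:3]1[CH:9](O)[CH2:8]1`: C4 bears a methyl group and an imine nitrogen with its one hydrogen, C8 is a methylene carbon, N3 is an imine nitrogen bearing no hydrogen, and C9 bears one hydrogen and a hydroxyl group. In this step a carbon-carbon bond forms, a carbon-nitrogen bond forms, a carbon-carbon bond breaks and a carbon-nitrogen double bond becomes a single bond; the steps of its class, steps that start from one molecule, taken from a public data set and computed anew, all share this pattern of bonds between the same elements. For the class it counts which bonds change and which of them share an atom, nothing else in the molecule; no member has more than 10 non-hydrogen atoms. The reactant is one open chain, with C4 joined to C8, C8 joined to N3, and N3 double-bonded to C9. Neither side carries a formal charge, and the two structures are isomers. C8-C4 breaks, C4-N3 forms, C8-C9 forms and C9-N3 drops to a single bond. At the saddle point the reacting atoms form a ring of four atoms. What is new in the product is a three-membered ring of N3, C8 and C9. N3 now bears C4, with its methyl group and imine nitrogen, as a substituent outside that ring, C9 bears the hydroxyl group and one hydrogen beside its two ring bonds, and C8 is a ring methylene. On geometries from B3LYP-D3(BJ)/def2-SVP throughout: electronic energies in the gas phase, with barriers from the minimum at the reactant end of the path. Between B3LYP-D3(BJ)/def2-SVP and ωB97M-V/def2-TZVP this step's barrier moves by -3.6 kcal/mol: from 96.4 kcal/mol to 92.8 kcal/mol. Of its class 101 steps are computed alike: for them that move has a median of -0.3 kcal/mol, and eight of ten lie between -3.8 kcal/mol and +4.2 kcal/mol: this step lies inside that span. In the median the class hardly moves, by -0.3 kcal/mol: what matters is the allowance; what carries over to a next step computed alike is the barrier at B3LYP-D3(BJ)/def2-SVP plus the class's median, with an allowance of 4.5 kcal/mol, as an estimate of the barrier at ωB97M-V/def2-TZVP: eight of ten or more of the counted steps lay inside. With nothing added this step's barriers at B3LYP-D3(BJ)/def2-SVP and at ωB97M-V/def2-TZVP lie 3.6 kcal/mol apart; with the median added the sum reads 96.1 kcal/mol and misses by 3.3 kcal/mol: within the allowance. This step is one of the 101 steps counted.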